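In `C[O:4][C:3](=[O:2])[CH:5]=[CH2:8]>>C[O:4][CH2:8][CH:5]=[C:3]=[O:2]`, the bond to be made is C8-O4 and the bond to be broken is O4-C3. A carbon-oxygen bond forms, a carbon-oxygen bond breaks, a carbon-carbon single bond becomes a double bond and a carbon-carbon double bond becomes a single bond: this pattern the step shares with the other members of its class, steps that start from one molecule, all from two public data sets, all recomputed alike. The sorting looks at the changing bonds and at which of them share an atom, at nothing beyond in the molecule; the members hold up to 10 non-hydrogen atoms. The reactant is methyl acrylate, the methyl ester of acrylic acid, and the product is methoxymethylketene, an isomer of it; neither structure carries a formal charge. In the ester, the carbonyl carbon C3 bears the doubly bonded oxygen O2 and the ester oxygen O4, and a single bond joins it to C5. O4 carries the methyl group. C5 is an alkene carbon with one hydrogen, and its double bond leads to C8, a terminal methylene carbon with two hydrogens. The methoxy group that contains O4 passes from C3 to C8, a shift within one molecule between two carbons that are both bonded to C5. C8-C5 drops to a single bond, and C5-C3 rises to a double bond. At the saddle point, four of the five labelled atoms form a ring, and the fifth lies outside it. New in the product is the ketene unit, in which C3 bears two double bonds, one to C5 and one to O2, and no other substituent, while the methylene carbon C8 now bears O4.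
Electronic energies in the gas phase, barriers from the minimum at the reactant end of the path; both levels on geometries from B3LYP-D3(BJ)/def2-SVP. The barrier of this step: 69.8 kcal/mol at M06-2X/def2-TZVP; 66.8 kcal/mol at ωB97M-V/def2-TZVP; the move, -3.0 kcal/mol. Among the 302 steps of its class computed alike the median move is -3.6 kcal/mol; between -4.7 kcal/mol and -2.9 kcal/mol lie eight of ten: this step lies inside that span. The barrier at M06-2X/def2-TZVP with the class's median added came within 1.1 kcal/mol of the barrier at ωB97M-V/def2-TZVP in eight of ten or more of these steps: allow for as much on a next step of the class. With nothing added this step's barriers at M06-2X/def2-TZVP and at ωB97M-V/def2-TZVP lie 3.0 kcal/mol apart; adding the median gives 66.2 kcal/mol and leaves 0.6 kcal/mol: within the allowance. The 302 steps counted include this step.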